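I start with the frontier orbitals, and I name the molecules straight away. Partner A is `CC(C)/[CH:2]=[N+:6]1/CCC(=O)[N-:4]1`, which bears C2, N4 and N6, and partner B is `[CH2:5]=[O:1]`, which bears O1 and C5. Partner A has the HOMO of partner A at -6.0 eV at B3LYP-D3(BJ)/def2-SVP and the LUMO of partner A at -1.4 eV at B3LYP-D3(BJ)/def2-SVP. Partner B has the HOMO of partner B at -7.4 eV at B3LYP-D3(BJ)/def2-SVP and the LUMO of partner B at -1.3 eV at B3LYP-D3(BJ)/def2-SVP. I cross the two pairs over and ask which gap is the narrower one. The gap from the HOMO of partner B to the LUMO of partner A at B3LYP-D3(BJ)/def2-SVP, 6.0 eV, is larger than the gap from the HOMO of partner A to the LUMO of partner B at B3LYP-D3(BJ)/def2-SVP, 4.7 eV. I note that and move on to the drawing.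

The whole step reads `CC(C)/[CH:2]=[N+:6]1/CCC(=O)[N-:4]1.[CH2:5]=[O:1]>>CC(C)[C@H:2]1[N:6]2CCC(=O)[N:4]2[O:1][CH2:5]1`. As drawn, from left to right, this step is a 1,3-dipolar cycloaddition of an azomethine imine to a carbonyl group. This way round is one of two ways in which these two partners could add; calculation alone does not settle which way such partners take in an experiment.

Now I read the structures. Partner A carries a five-membered ring. N4 and N6 are bonded to each other inside it, N6 bears the formal positive charge and N4 the formal negative one. A carbonyl group stands on N4. The isopropyl group stands on C2, right at a reacting atom. Partner B is the smallest possible carbonyl compound, with two hydrogens on C5. C2-C5 forms and N4-O1 forms. C2-N6 drops to a single bond, and C5-O1 drops to a single bond. That is my list of changes. Three questions are open. Which of the two new bonds has come further at the saddle point? Which way does charge flow? How high is the climb?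

I take the saddle point now. Bond orders are Wiberg bond orders in the IAO basis and charges are IAO charges, at B3LYP-D3(BJ)/def2-SVP. The optimised structure has C2-C5 at 1.76 Å and N4-O1 at 2.16 Å at the transition state. For scale, the path ends with C2-C5 measuring 1.57 Å at the product end of the path and N4-O1 measuring 1.49 Å. The bond orders at the saddle point are C2-C5 with a bond order of 0.68 at the transition state and N4-O1 with a bond order of 0.30. At the transition state, C2-C5 is further along than N4-O1. In numbers, C2-C5 stands at 71% of its change in bond order at the transition state, while N4-O1 stands at 34% of its change in bond order. On average the two forming bonds stand at 53% of their change in bond order, and this is a central transition state. The two drawn double bonds show C2-N6 with a bond order of 1.12 at the transition state and C5-O1 with a bond order of 1.35.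

Next, the electrons. Which partner gives them? Partner A has given up 0.31 e of charge at the transition state, and partner B has taken up 0.31 e of charge at the transition state. At N4 I set a charge of -0.38 e on N4 at the reactant end of the path beside a charge of -0.17 e on N4 at the transition state.

That settles the flow, so I turn to energies. What follows is electronic energy at ωB97M-V/def2-TZVP on geometries from B3LYP-D3(BJ)/def2-SVP in the gas phase, with each barrier counted from the complex of the two partners, wherever nothing else is named. What does it cost to bend each partner into shape? The electronic distortion energy of partner B at B3LYP-D3(BJ)/def2-SVP in the gas phase, 21.0 kcal/mol, is smaller than that of partner A, 28.6 kcal/mol. Against those costs stands an electronic interaction energy of -34.8 kcal/mol between the two distorted partners at the transition state at B3LYP-D3(BJ)/def2-SVP in the gas phase.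

How high is the saddle point? The calculation gives a 26.4 kcal/mol barrier in electronic energy above the complex of the two partners at ωB97M-V/def2-TZVP//B3LYP-D3(BJ)/def2-SVP in the gas phase. One question remains: where does the step end? It ends with a reaction energy that comes to 13.1 kcal/mol in electronic energy between the minima at the two ends of the path at ωB97M-V/def2-TZVP//B3LYP-D3(BJ)/def2-SVP in the gas phase.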